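Look first at what sits around the reacting atoms. In `O=C1C=C(Cl)C(=O)[CH:2]=[CH:10]1` the carbons C2 and C10 share a double bond inside a six-membered ring, and each of them is bonded to a carbonyl carbon. The other ring double bond carries a chlorine. The partner is `FC(F)(F)[C:4](=[O:5])[O:6][OH:7]`: a trifluoromethyl group on C4, a carbonyl oxygen O5, and the chain from O6 through O7 to H7.

What has to happen? The products are `O=C1C=C(Cl)C(=O)[C@H:2]2[C@@H:10]1[O:7]2` and `FC(F)(F)[C:4]([OH:5])=[O:6]`. C2-O7 and C10-O7 form, and a three-membered ring closes. O7-O6 breaks and O7-H7 breaks, while H7-O5 forms. C10-C2 drops to a single bond, as does C4-O5, while C4-O6 rises to a double bond.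

How high would you put the climb from the drawing alone? The forecaster reasoned that the transferred oxygen seeks a double bond with plenty of electron density. It thought that the two flanking carbonyl groups drain C2 and C10, and that the chlorine drains the ring further. The forecaster expected this to push the barrier above that of an alkyl-substituted alkene. Against that, it reasoned that the trifluoromethyl group sharpens the appetite of the peracid and improves the departing acid, which should pull the barrier back. For the reaction energy, the forecaster argued that trading a weak oxygen-oxygen bond, a pi bond and an oxygen-hydrogen bond for two carbon-oxygen bonds and a new oxygen-hydrogen bond should release energy. It thought that the small ring and the lost conjugation would trim that release.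

Now a convention: barriers are counted from the separated molecules; unless something else is named they are given in electronic energy, in the gas phase, at ωB97M-V/def2-TZVP//B3LYP-D3(BJ)/def2-SVP. For this saddle point the calculation finds a barrier of 25.7 kcal/mol in electronic energy above the separated molecules at ωB97M-V/def2-TZVP//B3LYP-D3(BJ)/def2-SVP in the gas phase. On that quantity, the blind forecast of 22.0 kcal/mol for the barrier in electronic energy above the separated molecules at ωB97M-V/def2-TZVP//B3LYP-D3(BJ)/def2-SVP in the gas phase lies 3.7 kcal/mol under the calculated value. The blind forecast of -42.0 kcal/mol for the reaction energy in electronic energy between the separate, relaxed molecules of the two sides at ωB97M-V/def2-TZVP//B3LYP-D3(BJ)/def2-SVP in the gas phase lies 5.1 kcal/mol over the calculated value.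

Which other numbers belong to the same saddle point? Start with the kind of energy. Going from electronic energy to electronic energy with zero-point energy at B3LYP-D3(BJ)/def2-SVP in the gas phase moves the barrier, counted from the separated molecules, by 0.6 kcal/mol, which counts as about the same. For the next kind, going from electronic energy to enthalpy at B3LYP-D3(BJ)/def2-SVP in the gas phase moves the barrier, counted from the separated molecules, by 0.6 kcal/mol, which counts as about the same. Then comes a barrier of 36.7 kcal/mol in free energy (harmonic, 1 atm) above the separated molecules at ωB97M-V/def2-TZVP//B3LYP-D3(BJ)/def2-SVP in the gas phase. What is the treatment of low modes after Grimme? Each vibration's entropy is placed between that of a harmonic oscillator and that of a free rotor, the softer the vibration the closer to the rotor, while zero-point energy and enthalpy stay harmonic. With it you get a barrier of 38.5 kcal/mol in free energy (low modes after Grimme, 1 atm) above the separated molecules at ωB97M-V/def2-TZVP//B3LYP-D3(BJ)/def2-SVP in the gas phase. Change the standard state as well and you have a barrier of 36.6 kcal/mol in free energy (low modes after Grimme, 1 M) above the separated molecules at ωB97M-V/def2-TZVP//B3LYP-D3(BJ)/def2-SVP in the gas phase.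

Finally, keep the geometries and change the level: with the saddle point and the minima on both sides kept as optimised at B3LYP-D3(BJ)/def2-SVP, the barrier in electronic energy above the separated molecules in the gas phase comes to 13.8 kcal/mol at B3LYP-D3(BJ)/def2-SVP, 17.5 kcal/mol at B3LYP/6-31G(d), 16.1 kcal/mol at B3LYP-D3(BJ)/def2-TZVP, 28.5 kcal/mol at M06-2X/6-31G(d) and 25.7 kcal/mol at ωB97M-V/def2-TZVP.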